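The dimethylcarbamoyl member: `CN(C)C(=O)[C:4]1=[CH:7][C@@H:1](C)[O:8]1>>CN(C)C(=O)[C:4](/[CH:7]=[CH:1]/C)=[O:8]`. The nitro member: `C[C@H:1]1[CH:7]=[C:4]([N+](=O)[O-])[O:8]1>>C/[CH:1]=[CH:7]/[C:4]([N+](=O)[O-])=[O:8]`. The two reactions drawn here belong to one class: read from left to right, each is a four-electron ring opening of a 2H-oxete.

The dimethylcarbamoyl member and the nitro member share one reacting skeleton: a four-membered ring of C1, C7, C4 and O8, with a double bond between C4 and C7 and a single bond from O8 to each of C1 and C4. C1 carries a methyl group and a hydrogen, and C7 carries a hydrogen. In each reaction the O8-C1 bond breaks, and no atom pair acquires a bond that it lacked. In the same step O8-C4 rises to a double bond, C7-C1 rises to a double bond, and C4-C7 drops to a single bond. The one group that differs sits on C4. In the dimethylcarbamoyl member it is joined to C4 through its carbonyl carbon, which bears a dimethylamino nitrogen; in the nitro member it is joined through a nitrogen with a formal positive charge, bearing two oxygens, one of them formally negative. C4 keeps the same three bond partners, and it stands next to O8, the atom that parts from C1. Each product is an open chain: the methyl group stands on C1, C1 and C7 are joined by a trans double bond, and C4 holds O8 as a carbonyl oxygen and carries the varied group.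

The zero of both barriers is the reactant at its lowest located minimum; gaps of 1.0 kcal/mol or less are left uncalled; the kind of energy and the level stay the same throughout: electronic energy, at B3LYP-D3(BJ)/def2-SVP; both media are asked on one set of geometries, optimised in the gas phase. For the dimethylcarbamoyl member the barrier in the gas phase is 22.4 kcal/mol, for the nitro member it is 19.9 kcal/mol; the gap is 2.5 kcal/mol, and the lower barrier is the nitro member's. In a conductor-like polarizable continuum model of toluene the barrier is 21.6 kcal/mol for the dimethylcarbamoyl member and 18.6 kcal/mol for the nitro member: the two lie 3.0 kcal/mol apart, and the nitro member has the lower barrier. Going from the gas phase to the conductor-like model of toluene, the barrier of the dimethylcarbamoyl member moves by -0.8 kcal/mol, that of the nitro member by -1.3 kcal/mol; the gap, the nitro member's barrier less the dimethylcarbamoyl member's, goes from -2.5 kcal/mol to -3.0 kcal/mol: a move of 0.5 kcal/mol. With 368 pairs of 264 reactions of this class counted, by size, the median move is 1.0 kcal/mol for a barrier and 0.2 kcal/mol for a gap, and eight gaps of ten move by 0.5 kcal/mol or less; of the 296 pairs whose gap is called in the gas phase, the order is kept in the conductor-like model of toluene by 289, turned round by none and too close to call for 7; the count holds this pair too. Should a further pair of this class come up, the gap in the gas phase carries over to the conductor-like model of toluene as it is, within 0.5 kcal/mol in eight cases of ten; against a gap's 0.2 kcal/mol, a barrier's own median move is 1.0 kcal/mol: twice as much or more; these numbers leave aside how near the continuum model comes to the truth. For this pair the gap's move is 0.5 kcal/mol: within the 0.5 kcal/mol of eight in ten; and the order stands: the lower barrier is the nitro member's in the gas phase and in the conductor-like model of toluene.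

How often such an estimate holds was counted on some computed cases of the class; for further cases it may hold less often.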